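Note to self, read the drawing first. In `N[CH:2](O)[O:7][CH:6]=O>>N[C:2](O)=[O:7].O=[CH2:6]`, C2 bears an amino group, a hydroxyl group, H2 and O7, and on the far side of O7 sits the formyl carbon C6.

In this step a carbon-hydrogen bond forms, a carbon-hydrogen bond breaks, a carbon-oxygen bond breaks and a carbon-oxygen single bond becomes a double bond; the steps of its class, steps that start from one molecule, taken from two public data sets and computed anew, all share this pattern of bonds between the same elements. For the class it counts which bonds change and which of them share an atom, nothing else in the molecule; no member has more than 9 non-hydrogen atoms.

The reactant `N[CH:2](O)[O:7][CH:6]=O` is one open-chain molecule, a formate ester: C6 bears its own hydrogen and a carbonyl oxygen, and O7 is the bridging oxygen of the ester. C2 and C6 have no direct bond in the reactant, and O7 is the one atom linking them. H2 is the hydrogen on C2, and it is the atom handed across: C6-H2 forms and C2-H2 breaks. In the same step C6-O7 breaks and C2-O7 rises to a double bond. At the saddle point the reacting atoms C2, H2, C6 and O7 make up a ring of four atoms. One molecule gives two: carbamic acid, `N[C:2](=[O:7])O`, with C2 now a carbonyl carbon bearing the amino and hydroxyl groups, and formaldehyde, `[CH2:6]=O`, with C6 now bearing two hydrogens and a carbonyl oxygen.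

Gas phase, electronic energies, barriers from the minimum at the reactant end of the path; the geometries come from B3LYP-D3(BJ)/def2-SVP. The barrier of this step: 57.8 kcal/mol at M06-2X/def2-TZVP; 56.6 kcal/mol at ωB97M-V/def2-TZVP; the move, -1.2 kcal/mol. The 64 steps of its class computed alike show -2.3 kcal/mol in the median for that change, eight of ten between -2.9 kcal/mol and -1.5 kcal/mol: this step lies over the upper end of that span. The barrier at ωB97M-V/def2-TZVP of a next step computed alike is estimated by its barrier at M06-2X/def2-TZVP with the class's median added, give or take 0.8 kcal/mol: in the class itself that held for eight of ten or more of the steps. Taken as it is, this step's barrier at M06-2X/def2-TZVP misses the one at ωB97M-V/def2-TZVP by 1.2 kcal/mol; adding the median gives 55.5 kcal/mol and leaves 1.1 kcal/mol: outside the allowance. This step is itself among the 64 steps counted.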